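At which pair of carbons does the azomethine ylide `C/[N+:1]([CH2-:4])=[CH:2]/[C:6](C)=O` bond to the terminal alkyne `c1cc(C[C:5]#[CH:8])co1`, and how high is the barrier for each orientation?

Start with the ylide. Its central atom N1 carries a methyl group and the positive charge. One end, C4, is a bare methylene carbon drawn with the negative charge. The other end, C2, is joined to N1 by the double bond, carries one hydrogen and bears the acetyl group through the carbonyl carbon C6. Now the alkyne. Its outer carbon C8 carries only hydrogen. Its inner carbon C5 carries the furylmethyl group, a methylene link to a furan ring. That gives each partner a substituted reacting carbon, C2 on the ylide and C5 on the alkyne, and an unsubstituted one, C4 and C8.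

Two bonds must form, and the fork lies in how they pair up. On the substituted carbon at unsubstituted carbon path, C2-C8 forms and C4-C5 forms, as drawn in `C/[N+:1]([CH2-:4])=[CH:2]/[C:6](C)=O.c1cc(C[C:5]#[CH:8])co1>>C[N:1]1[CH2:4][C:5](Cc2ccoc2)=[CH:8][C@@H:2]1[C:6](C)=O`. This gives `C[C:6](=O)[C@H:2]1[CH:8]=[C:5](Cc2ccoc2)[CH2:4][N:1]1C`, in which C8 stands in the ring between the acetyl-bearing C2 and the furylmethyl-bearing C5. On the substituted carbon at substituted carbon path, C2-C5 forms and C4-C8 forms, as drawn in `C/[N+:1]([CH2-:4])=[CH:2]/[C:6](C)=O.c1cc(C[C:5]#[CH:8])co1>>C[N:1]1[CH2:4][CH:8]=[C:5](Cc2ccoc2)[C@H:2]1[C:6](C)=O`. This gives `C[C:6](=O)[C@@H:2]1[C:5](Cc2ccoc2)=[CH:8][CH2:4][N:1]1C`, in which C2 and C5 are neighbours in the ring. Either product is a five-membered ring of one nitrogen and four carbons, with one carbon-carbon double bond where the triple bond stood and a single bond where the N1-C2 double bond stood.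

From the structures the forecaster reasoned that the acetyl-bearing C2 would be the sluggish end of the ylide. It reasoned that C8 would be the exposed end of the alkyne and the easiest to approach. The forecaster argued that pairing C2 with C5 would press the acetyl group against the furylmethyl group and would raise the barrier. The forecaster thought that no electronic gain would make up for this. The forecaster expected that the substituted carbon at unsubstituted carbon path would have the lower barrier.

Unless something else is named, barriers are counted from the separated molecules and given in electronic energy, in the gas phase, at ωB97M-V/def2-TZVP//B3LYP-D3(BJ)/def2-SVP. As to the two barriers, the blind forecast that the substituted carbon at unsubstituted carbon path would have the lower barrier does not hold: the barrier in electronic energy above the separated molecules at ωB97M-V/def2-TZVP//B3LYP-D3(BJ)/def2-SVP in the gas phase on the substituted carbon at unsubstituted carbon path, 5.3 kcal/mol, and that on the substituted carbon at substituted carbon path, 4.6 kcal/mol, are about the same. Read as one gap, the barrier in electronic energy above the separated molecules at ωB97M-V/def2-TZVP//B3LYP-D3(BJ)/def2-SVP in the gas phase of the substituted carbon at substituted carbon path and that of the substituted carbon at unsubstituted carbon path lie 0.7 kcal/mol apart, which counts as about the same. For the verdict between the paths, the substituted carbon at substituted carbon path and the substituted carbon at unsubstituted carbon path lie too close to name a winner.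

What remains is to compare the transition states themselves, one question at a time. By bond order is meant the Wiberg bond order in the IAO basis, by charge the IAO charge, at B3LYP-D3(BJ)/def2-SVP. The question to begin with is the geometry of the forming bonds. Here C2-C8 at the transition state of the substituted carbon at unsubstituted carbon path, 2.50 Å, is longer than C4-C5, 2.28 Å. For the rival path, C2-C5 at the transition state of the substituted carbon at substituted carbon path, 2.57 Å, is longer than C4-C8, 2.25 Å. As for position along the reaction path, the transition state is early in both paths.

Next are the charges on the alkyne carbons. The optimised structure of one path shows -0.25 e on C8 at the transition state of the substituted carbon at unsubstituted carbon path, beside -0.06 e on C5. The optimised structure of the rival path shows -0.25 e on C8 at the transition state of the substituted carbon at substituted carbon path, beside -0.04 e on C5. At the two ends of the ylide, the two paths are about the same in the charge on C2 and the charge on C4, all at the transition state.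

Turning to the products, the reaction energy in electronic energy between the separate, relaxed molecules of the two sides at ωB97M-V/def2-TZVP//B3LYP-D3(BJ)/def2-SVP in the gas phase on the substituted carbon at unsubstituted carbon path, -72.7 kcal/mol, and that on the substituted carbon at substituted carbon path, -73.4 kcal/mol, are about the same. Finally, the barrier in electronic energy above the separated molecules at B3LYP-D3(BJ)/def2-SVP in the gas phase on the substituted carbon at substituted carbon path, 0.6 kcal/mol, is lower than that on the substituted carbon at unsubstituted carbon path, 1.9 kcal/mol.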